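A: The forecaster could see the two structures, the bonds that change, the level and the medium. The reactant is `[C-]#[N+]CCC(F)(F)F` and the product is `N#CCCC(F)(F)F`, and with labels the step reads `FC(F)(F)C[CH2:3][N+:2]#[C-:1]>>FC(F)(F)C[CH2:3][C:1]#[N:2]`.

B: And what stayed hidden from it?

A: Every number of the calculation: no energy, no distance, no bond order.

B: Then start from the drawings. What changes between them?

A: C3 starts on N2 and ends on C1. So C3-N2 breaks and C3-C1 forms, while N2 and C1 stay joined by a triple bond on both sides. As drawn, from left to right, this step is a rearrangement of an isocyanide to a nitrile.

B: What hangs on C3?

A: C3 is a methylene joined to a second methylene, and that second carbon carries the trifluoromethyl group.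

B: What did the forecaster make of that group?

A: The forecaster pictured C3 bridging N2 and C1 and bound to both ends at once. It reasoned that C3 would carry partial positive character in that bridge. The forecaster argued that the inductive pull of the trifluoromethyl group would destabilize that charge, so the barrier should sit a little above that of a plain alkyl analogue.

B: Did it commit itself on distances too?

A: The forecaster expected both partial bonds to be stretched beyond normal single bonds and still within bonding range. It reasoned that C3-C1 should be slightly longer than C3-N2, with carbon taken as the larger atom and the new bond expected to be less developed.

B: And the overall look of the saddle point?

A: The forecaster concluded that both bonds would stand about midway, and that the transition state would be central.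

B: Now the calculation. Where does the path begin and end for these two bonds?

A: It starts from a C3-N2 distance of 1.42 Å at the reactant end of the path and ends at a C3-C1 distance of 1.46 Å at the product end of the path.

B: What about the forming bond at the saddle point?

A: The optimised structure has a C3-C1 distance of 1.79 Å at the transition state. On that distance, the forecast of 1.85 Å for C3-C1 was 0.06 Å too long, which counts as a hit.

B: The breaking bond?

A: The same structure has a C3-N2 distance of 1.84 Å. The forecast of 1.80 Å for C3-N2 was 0.04 Å too short, which counts as a hit.

B: Distances are one measure. How far have the bonds come electronically?

A: Here bond orders are Wiberg bond orders in the IAO basis and charges are IAO charges, at B3LYP-D3(BJ)/def2-SVP. The transition state carries C3-C1 with a bond order of 0.55 at the transition state and C3-N2 with a bond order of 0.46. C3-C1 has covered 51% of the way to its product bond order, and C3-N2 has covered 56% of the way to its product bond order. On average the two forming and breaking bonds stand at 54% of their change in bond order. C3-N2 and C3-C1 are about equally far along at the transition state.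

B: So what of its position on the path?

A: The blind forecast that the transition state would be central holds: the transition state is central.

B: That leaves the energies. On what footing are they given?

A: For everything that comes now, the level is ωB97M-V/def2-TZVP//B3LYP-D3(BJ)/def2-SVP in the gas phase and the energies are given in electronic energy, unless something else is named; a barrier is counted from the reactant at its lowest located minimum.

B: Does anything sit between the two ends?

A: The path has a single stage. For the step as a whole the calculation has a reaction energy of -20.9 kcal/mol in electronic energy between the separate, relaxed molecules of the two sides at ωB97M-V/def2-TZVP//B3LYP-D3(BJ)/def2-SVP in the gas phase.

B: How high is the climb to the saddle point?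

A: The computed figure is a barrier of 38.1 kcal/mol in electronic energy above the reactant at its lowest located minimum at ωB97M-V/def2-TZVP//B3LYP-D3(BJ)/def2-SVP in the gas phase. The blind forecast of 40.0 kcal/mol for the barrier in electronic energy above the reactant at its lowest located minimum at ωB97M-V/def2-TZVP//B3LYP-D3(BJ)/def2-SVP in the gas phase was 1.9 kcal/mol too high, which counts as a hit.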